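The step is drawn as `[CH2:3]([CH:2]=[CH2:7])[O:9][C:6]1=[CH:1][C@H](O)[C@@](C)(O)C[C@H]2[C@@]1(N/C(NC2)=N/[H])C>>C[C@@]1(O)[C@@H](O)[C@@H:1]([C:6]([C@@]2([C@@H](CN/C(=N\[H])N2)C1)C)=[O:9])[CH2:7][CH:2]=[CH2:3]`. In the reactant, C1 is a ring carbon that bears one hydrogen and is joined by a double bond to C6; its other ring neighbour carries a hydroxyl group. The ring neighbour of C6 on the opposite side is a quaternary carbon bearing a methyl group and a nitrogen atom, and the third substituent on C6 is the oxygen O9. From O9 a three-carbon chain runs outward: the methylene carbon C3, then the alkene carbon C2, then the terminal methylene carbon C7. The seven-membered carbocycle is fused to a six-membered ring that holds two ring nitrogen atoms and carries an imino group. In the product, C1 bears the three-carbon chain through C7, C6 is a ketone carbon, and C2 and C3 form the terminal alkene. One bond forms and one breaks: C7-C1 forms, and C3-O9 breaks. Between the drawn structures, C6-C1 drops to a single bond, O9-C6 turns into a double bond, C2-C3 rises to a double bond, and C7-C2 turns into a single bond. The step is a Claisen shift of an allyl enol ether.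

Two questions concern the saddle point. How long are the forming and the breaking bond there, and how far have the four other bonds changed? The transition state has 2.25 Å for C7-C1 and 1.90 Å for C3-O9 at the saddle point. Beside these stand C3-O9 measuring 1.42 Å in the path's first minimum and C7-C1 measuring 1.55 Å at the product end of the path. For the bonding at the transition state, GFN2-xTB gave the bond orders, of Wiberg's kind. The two bonds that form and break show a C7-C1 bond order of 0.32 in the transition structure and a C3-O9 bond order of 0.45. Around C6, the computed structure has a C6-C1 bond order of 1.46 and an O9-C6 bond order of 1.38. The three-carbon chain has a C2-C3 bond order of 1.37 and a C7-C2 bond order of 1.55.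

How high is the barrier to this reorganisation, and where does the step end? For the energies, the scale is gas-phase electronic energy, from the minimum on the reactant side, unless said otherwise. The source of both geometries and energies is OrbMol v2, which is a neural network potential. The step has a 30.1 kcal/mol barrier. For the product side, the computation returns a -18.8 kcal/mol reaction energy, from the first minimum to the last. One initial conformer underlies the barrier. The potential stands in for ωB97M-V/def2-TZVPD. To agree with DFT on similar steps, the energy of the saddle point was lowered by three tenths of a kcal/mol.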